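What sits on the reacting atoms? Both members share one backbone. In the aminomethyl member, `C[CH2:9][CH2:6][C:5](=O)CN`, the carbonyl carbon C5 is bonded to C6, to oxygen and to an aminomethyl group. In the hydrogen member, `C[CH2:9][CH2:6][CH:5]=O`, the same C5 bears a plain hydrogen atom in that place. C6 is a methylene group, and C9 next to it holds H9 and a methyl group.

Which bonds change? C5-H9 forms, C9-H9 breaks, C6-C5 breaks, and C6-C9 rises to a double bond. The written reaction of the aminomethyl member is `C[CH2:9][CH2:6][C:5](=O)CN>>NC[CH:5]=O.C[CH:9]=[CH2:6]`, and that of the hydrogen member is `C[CH2:9][CH2:6][CH:5]=O>>C[CH:9]=[CH2:6].O=[CH2:5]`. Propene, `[CH2:6]=[CH:9]C`, leaves in both. The reacting atoms H9, C9, C6 and C5 form a ring of four atoms at the transition state. The varied group stands directly on C5, an atom that gains one bond and gives up another.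

What would one expect from the structures alone? The forecaster reasoned that a carbon substituent on C5 would feed electron density into the carbonyl group and leave C5 a poorer acceptor for H9. It thought that the added group would also take up room just where H9 should approach. The forecaster judged the nitrogen atom to be too remote from C5 to help the forming bond. A weak contact of the amino group with the carbonyl oxygen would, in the forecaster's view, stabilise the reactant alone. The forecaster expected the hydrogen member to have the lower barrier, with a gap of modest size.

How are the energies counted? Throughout, barriers are counted from the reactant as the data set optimised it on its own; unless something else is named they are given in electronic energy, in the gas phase, at B3LYP-D3/TZVP. The energies are the RGD1 data set's own, at B3LYP-D3/TZVP; the set assigned each saddle point to its reaction with a trained classifier and reports no path followed from any of them at a DFT level; bond orders and charges are ours, at B3LYP-D3(BJ)/def2-SVP on the data set's geometries.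

On the two barriers: the blind forecast that the hydrogen member would have the lower barrier holds: the barrier in electronic energy at B3LYP-D3/TZVP in the gas phase (above the reactant as the data set optimised it on its own) for the hydrogen member, 72.3 kcal/mol, is lower than that for the aminomethyl member, 75.7 kcal/mol. The size of the gap comes next: the blind forecast of 3.0 kcal/mol for the gap by which the hydrogen member would lie below the other, both barriers taken in electronic energy at B3LYP-D3/TZVP in the gas phase (above the reactant as the data set optimised it on its own), came out 0.4 kcal/mol too small, which counts as a hit. Set side by side, the barrier in electronic energy at B3LYP-D3/TZVP in the gas phase (above the reactant as the data set optimised it on its own) of the aminomethyl member lies 3.4 kcal/mol above that of the hydrogen member.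

What do the two saddle points show? A word on the quantities used: the charges are IAO charges and the bond orders are of Wiberg's kind, in the IAO basis, at B3LYP-D3(BJ)/def2-SVP on the data set's geometries. The group stands on C5. The bonds to ask about are therefore those at that atom. In one member, C5-H9 is further along than C6-C5 at the transition state of the aminomethyl member, and at the transition state of the aminomethyl member, C9-H9 is further along than C6-C5. In the other, at the transition state of the hydrogen member, C5-H9 is further along than C6-C5, and C9-H9 is further along than C6-C5 at the transition state of the hydrogen member. As to position, the transition state is central in both members. Across the pair, the two members are about the same in the share of its change in bond order that C5-H9 has made, the share of its change in bond order that C9-H9 has made, the share of its change in bond order that C6-C5 has made, the charge on H9, the charge on C9 and the charge on C6, all at the transition state.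

What differs at C5 itself? The computed charges say that the charge on C5 at the transition state of the aminomethyl member, 0.24 e, is more positive than that at the transition state of the hydrogen member, 0.12 e.

Where do the product sides lie? In the calculation, the reaction energy in electronic energy at B3LYP-D3/TZVP in the gas phase (between the molecules of the two sides, each as the data set optimised it on its own) for the hydrogen member, 29.8 kcal/mol, is higher than that for the aminomethyl member, 28.0 kcal/mol.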